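Every bond stays in place on both sides of this step, and the stereocentre keeps its configuration, as the one drawing for start and end makes plain: `c1c(ccc(S(=O)(=O)C)c1F)-c1nc(on1)[C@@H]([O:4][CH:7]1[CH2:8][CH2:3][N:2]([C:6](=[O:9])OC(C)(C)C)[CH2:1][CH2:5]1)C`. What happens here is a piperidine ring moving out of its chair. The ring runs C5-C1-N2-C3-C8-C7, with N2 as its only nitrogen and C7 facing N2 across the ring. A neural network potential named OrbMol v2 produced the energies and coordinates. C5 and C1 form one side of the ring, C8 and C3 the other, and only C7 and N2 carry anything beyond hydrogen. On C7 sits O4, which leads out to a carbon bearing a methyl group and an oxadiazole ring, and that ring in turn carries a phenyl ring with a fluorine and a methylsulfonyl group. On N2 sits C6, the carbonyl carbon of a tert-butyl carbamate, with O9 as its carbonyl oxygen.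

The drawing leaves several things open. Where does O4 stand on the ring at the start? What shapes do the two ends of the step take? How deep is the ring's pucker along the way? How far does N2 leave the plane of its neighbours at the saddle point? What does the climb cost?

O4 on C7 is equatorial in the starting chair. The two minima are a chair and a twist-boat. The ring's puckering amplitude reads 0.59 Å in the transition state, against 0.56 Å in the chair and 0.75 Å in the twist-boat. The departure from flat about N2-C6 is about 0° in the transition state. The potential stands in for ωB97M-V/def2-TZVPD. Now for the energies, read from the chair onward along this one ring motion. Counting starts at the starting form, with gas-phase electronic energy. The ring makes a climb of 6.9 kcal/mol to the saddle point. The barrier belongs to one initial conformer. The end lies 4.2 kcal/mol above the start, which leaves a barrier of 2.7 kcal/mol for the way back. The other chair lies beyond this step and was not computed.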